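How high is the barrier for this step at palladium? The step to be judged is this one: `[Pd+:1]([c:3]1c([C@@H]2C(C(OCC)=O)=C(NC(C)=C2C(=O)OC)C)[nH]cn1)(<-[P:2](C(C)C)(C(C)C)C(C)C)<-[OH:4][B-:6]1(OCCO1)[c:5]1ccc(F)cc1>>[Pd:1]([c:3]1c([C@H]2C(C(=O)OC)=C(NC(=C2C(OCC)=O)C)C)[nH]cn1)(<-[P:2](C(C)C)(C(C)C)C(C)C)(<-[OH:4][B:6]1OCCO1)[c:5]1ccc(cc1)F` OrbMol v2, a neural network potential, gave the geometries and energies. At the start, the cationic centre Pd1 holds C3 of an imidazole ring, and the ring carbon next to C3 carries a dihydropyridine ring through its stereocentre. That dihydropyridine ring bears a methyl ester, an ethyl ester and ring methyl groups. The phosphine is triisopropylphosphine, bound through P2. The hydroxy oxygen O4 donates to Pd1 and is bonded to B6, a negatively charged boron inside a ring built from ethylene glycol. B6 also carries a para-fluorophenyl group through C5, and that aryl group is the one that travels. What happens here is a transmetalation from boron to palladium. Pd1-C5 forms and C5-B6 breaks. The end of the drawing puts the aryl group on Pd1 beside the imidazole and leaves B6 neutral, holding O4 and its glycol ring.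

Where does C5 stand before the transfer begins? C5 already touches Pd1 at the start, though the drawing shows no bond between the two. Which atoms face each other across Pd1 as the aryl group crosses? Around Pd1, C5 faces P2 and O4 faces C3 at the transition state. How far has the transfer run at the saddle? In the first minimum Pd1-C5 is 2.38 Å, at the transition state 2.16 Å, in the second minimum 2.04 Å. C5-B6 goes from 1.64 Å in the first minimum to 2.04 Å at the transition state. Does boron keep its hold on the bridging oxygen? B6-O4 is 1.55 Å in the first minimum, 1.45 Å at the transition state and 1.38 Å in the second minimum. In the first minimum Pd1-O4 is 2.13 Å, at the transition state 2.16 Å. What happens at the bonds and angles round the metal? In the first minimum Pd1-C3 is 1.97 Å, at the transition state 1.98 Å, in the second minimum 1.97 Å. Pd1-P2 reads 2.31 Å at the transition state, against 2.25 Å in the first minimum and 2.38 Å in the second minimum. The angle C3-Pd1-C5 goes from 105° in the first minimum to 89° at the transition state and to 84° in the second minimum. The potential was trained to reproduce ωB97M-V/def2-TZVPD.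

How do the energies run? Gas-phase electronic energy is meant, and barriers count from the first minimum. The climb ends at a saddle point 13.1 kcal/mol above the start. Only one starting conformer was followed. The step ends 1.8 kcal/mol above its start. The same saddle costs 11.3 kcal/mol for the reverse step. No further arrangement of the groups round palladium was computed.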